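`[H]/N=[C:9](/C)[NH:5][C:4](=C)[O:3]C`

In the reactant, C9 carries a methyl group and a doubly bonded imine nitrogen with its hydrogen, while C4 carries a methylene end through a carbon-carbon double bond. N5, which bears one hydrogen, links these two carbons, and O3, which bears a methyl group, stands on C4. The reaction as drawn is `[H]/N=[C:9](/C)[NH:5][C:4](=C)[O:3]C>>[H]/N=[C:9](/C)[O:3]C.C=[C:4]=[NH:5]`. A class means here the same pattern of bonds that form, break or change their order, between the same elements; its members are steps of two public data sets, computed anew. The reactant is an open chain with no ring, and its reacting atoms run in the order C9, N5, C4, O3. One molecule gives two in this step. One bond forms, two bonds break and one bond changes its order. The C4-O3 bond breaks and the C9-O3 bond forms, so the methoxy group passes from one carbon of the chain to the other. The N5-C9 bond breaks as well, and the chain comes apart between N5 and C9. The N5-C4 bond rises to a double bond. At the saddle point the reacting atoms C9, N5, C4 and O3 form a ring of four atoms. One product is the imidate `[H]/N=[C:9](/C)[O:3]C`, in which C9 now bears O3 in place of N5. The other is the ketenimine `C=[C:4]=[NH:5]`, in which C4 now has two double bonds, one to the methylene carbon and one to N5, and N5 keeps its hydrogen.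

Barriers from the minimum at the reactant end of the path, in electronic energy, in the gas phase, on geometries optimised at B3LYP-D3(BJ)/def2-SVP. Between M06-2X/def2-TZVP and ωB97M-V/def2-TZVP this step's barrier moves by -1.5 kcal/mol: from 74.2 kcal/mol to 72.7 kcal/mol. Of its class 143 steps are computed alike: for them that move has a median of -3.2 kcal/mol, and eight of ten lie between -3.8 kcal/mol and -2.0 kcal/mol: this step lies over the upper end of that span. What to allow for on a next step of this class computed alike: 1.2 kcal/mol around the barrier at M06-2X/def2-TZVP with the class's median added, as in eight of ten or more of these steps. On this step itself 74.2 kcal/mol with the median added gives 71.0 kcal/mol, 1.7 kcal/mol from the 72.7 kcal/mol at ωB97M-V/def2-TZVP: outside that allowance; without the median added the miss is 1.5 kcal/mol; this step is one of the 143 steps counted.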